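The drawing is `C[C:6](=[CH2:7])[N-:5][N+:8]#[C:1]c1ccccn1>>C[C:6]1=[N:5][N:8]=[C:1](c2ccccn2)[CH2:7]1`. On the left, C6 carries a methyl group and is double-bonded to C7, a methylene end with only hydrogens on it. C6 is joined to the negatively charged N5, then comes the positively charged N8, and N8 is triple-bonded to C1, which carries a pyridine ring. As drawn, from left to right, this step is a 1,5-electrocyclisation of an N-vinyl nitrile imine.

The one new bond is C1-C7. The product holds a five-membered ring with two carbon-nitrogen double bonds in it. N5-C6 rises to a double bond, C6-C7 drops to a single bond, and C1-N8 goes from triple to double as drawn.

That leaves plain questions for the calculation. How far apart are C1 and C7 at the transition state? How far has each bond moved by then? Does charge pass from one closing carbon to the other? How high is the climb, and where does the step end?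

Throughout, by bond order is meant the Wiberg bond order in the IAO basis, by charge the IAO charge, at B3LYP-D3(BJ)/def2-SVP. The optimised saddle point shows C1-C7 measuring 2.39 Å at the transition state, and the product has C1-C7 measuring 1.50 Å at the product end of the path. The new bond has a C1-C7 bond order of 0.30 at the transition state, and C1-C7 stands at 25% of its change in bond order. Around C6 the same structure has an N5-C6 bond order of 1.28 and a C6-C7 bond order of 1.56. Around N8 it has a C1-N8 bond order of 2.01 and an N5-N8 bond order of 1.37. In the calculation, the saddle point is early.

Now the charge on the two closing carbons. The reactant has 0.05 e on C1 at the reactant end of the path and -0.38 e on C7. The transition state has 0.06 e on C1 at the transition state and -0.36 e on C7.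

Between the two ends, the path has a single stage. For the energy, unless something else is named, an energy here is a free energy (harmonic, 1 M) at ωB97M-V/def2-TZVP on geometries from B3LYP-D3(BJ)/def2-SVP in the gas phase and a barrier is counted from the minimum at the reactant end of the path. The calculation finds a 14.4 kcal/mol barrier above the minimum at the reactant end of the path, in free energy (harmonic, 1 M) at ωB97M-V/def2-TZVP//B3LYP-D3(BJ)/def2-SVP in the gas phase. The step ends with a reaction energy of -51.5 kcal/mol between the minima at the two ends of the path, in free energy (harmonic, 1 M) at ωB97M-V/def2-TZVP//B3LYP-D3(BJ)/def2-SVP in the gas phase.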